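`COc1cc[c:3](-[c:7]2[n:1][o:8][c:2](=O)[o:5]2)cc1>>COc1cc[c:3]([N:1]=[C:7]=[O:5])cc1.O=[C:2]=[O:8]`

`N#Cc1cc[c:3](-[c:7]2[n:1][o:8][c:2](=O)[o:5]2)cc1>>N#Cc1cc[c:3]([N:1]=[C:7]=[O:5])cc1.O=[C:2]=[O:8]`

Read from left to right, both reactions drawn here are of one class: each is a loss of carbon dioxide from a dioxazolone to an isocyanate (the Lossen type).

The single change between the two structures is the group on C7: a 4-methoxyphenyl group in the 4-methoxyphenyl member, a 4-cyanophenyl group in the 4-cyanophenyl member. Each reactant is a dioxazolone, a five-membered ring with that benzene ring attached. Going round the ring, the atoms are C7, N1, O8, C2 and O5; C7 is double-bonded to N1, and C2 carries a carbonyl oxygen. The benzene ring is attached to C7 through C3, an atom that gains one bond and loses another. The methoxy or cyano group stands on the ring carbon para to C3. That carbon is bonded to no reacting atom, so the methoxy or cyano group sits further off.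

In both reactions, C3-N1 forms, and C3-C7, N1-O8 and C2-O5 break. C7-O5 rises to a double bond, and O8-C2 rises to a double bond. The benzene ring ends up on N1 in place of C7. The products are an aryl isocyanate, with N1, C7 and O5 in a row, and carbon dioxide, made of C2, O8 and the carbonyl oxygen.

Which barrier is the lower is said only for gaps over 1.0 kcal/mol; each structure is the one optimised in the gas phase, with the solvent model added by a single-point calculation; the numbers compared are electronic energies at B3LYP-D3(BJ)/def2-SVP; a barrier means, for both members, the height above the reactant at its lowest located minimum.

For the 4-methoxyphenyl member the barrier in the gas phase is 41.5 kcal/mol, for the 4-cyanophenyl member it is 42.6 kcal/mol; the gap is 1.1 kcal/mol, and the lower barrier is the 4-methoxyphenyl member's.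

The barriers in a conductor-like polarizable continuum model of acetonitrile are 39.6 kcal/mol for the 4-methoxyphenyl member and 42.7 kcal/mol for the 4-cyanophenyl member; the 4-methoxyphenyl member's is the lower by 3.1 kcal/mol.

Going from the gas phase to the conductor-like model of acetonitrile, the barrier of the 4-methoxyphenyl member moves by -1.9 kcal/mol, that of the 4-cyanophenyl member by +0.1 kcal/mol; the gap, the 4-cyanophenyl member's barrier less the 4-methoxyphenyl member's, goes from +1.1 kcal/mol to +3.1 kcal/mol: a move of 2.0 kcal/mol.

With 269 pairs of 190 reactions of this class counted, 0.7 kcal/mol is the median size of a barrier's move and 0.4 kcal/mol that of a gap's; eight of ten gaps move by 0.9 kcal/mol or less; 63 of the pairs have a gap that is called in the gas phase: in the conductor-like model of acetonitrile the order is kept in 51 of these, turned round in none and too close to call in 12; this pair is among those counted.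

Should a further pair of this class come up, take the gap in the gas phase as the estimate of the gap in the conductor-like model of acetonitrile, usually to within 0.9 kcal/mol; the barriers themselves move somewhat further: 0.7 kcal/mol in the median against 0.4 kcal/mol, less than twice as far; these numbers are on the change of medium alone, not on how true the continuum model is.

Here the gap moves by 2.0 kcal/mol, which is beyond the allowance of 0.9 kcal/mol; the order of the two holds, with the 4-methoxyphenyl member the lower in the gas phase as in the conductor-like model of acetonitrile.

How often such an estimate holds was counted on some computed cases of the class; for further cases it may hold less often.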